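`O=C(C(F)(F)F)[C:6]1=[CH:3][C:5](=[O:2])[C:8](=[O:9])[O:7]1`

A: The trifluoroacetyl group sits on C6, the ring carbon bonded to O7 and doubly bonded to C3. C3 carries a hydrogen. C5 and C8 are neighbouring carbonyl carbons, and C8 is also bonded to O7.

B: What is the step as drawn?

A: It runs like this: `O=C(C(F)(F)F)[C:6]1=[CH:3][C:5](=[O:2])[C:8](=[O:9])[O:7]1>>O=C(C(F)(F)F)[C:6]([CH:3]=[C:5]=[O:2])=[O:7].[C-:8]#[O+:9]`. As drawn, from left to right, this step is a loss of carbon monoxide from a furan-2,3-dione to an alpha-oxoketene.

B: Which bonds change, reading the two sides?

A: O7-C8 and C8-C5 break, and C8 leaves with O9 as carbon monoxide. The five-membered ring of the reactant opens. O7-C6 rises to a double bond, C5-C3 rises to a double bond, C8-O9 rises to a triple bond, and C3-C6 drops to a single bond.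

B: Where does the geometry come from?

A: The saddle point and the minima on both sides were optimised at B3LYP-D3(BJ)/def2-SVP. Every other level here is a single point on those geometries.

B: Then two questions are open. How high is the barrier at the geometry's own level, and what does each other level give for this same saddle point?

A: Throughout, energies are given in electronic energy at B3LYP-D3(BJ)/def2-SVP in the gas phase, unless something else is named, and a barrier is counted from the reactant at its lowest located minimum. For the loss of carbon monoxide, the calculation gives a barrier of 23.6 kcal/mol in electronic energy above the reactant at its lowest located minimum at B3LYP-D3(BJ)/def2-SVP in the gas phase.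

B: Take the other levels one at a time.

A: The first single point yields a barrier of 23.7 kcal/mol in electronic energy above the reactant at its lowest located minimum at B3LYP/def2-SVP//B3LYP-D3(BJ)/def2-SVP in the gas phase.

B: And the next one?

A: This saddle point then carries a barrier of 22.6 kcal/mol in electronic energy above the reactant at its lowest located minimum at B3LYP-D3(BJ)/6-31G(d)//B3LYP-D3(BJ)/def2-SVP in the gas phase.

B: And the two after that?

A: The first of those single points returns a barrier of 26.3 kcal/mol in electronic energy above the reactant at its lowest located minimum at M06-2X/6-31G(d)//B3LYP-D3(BJ)/def2-SVP in the gas phase. The second returns a barrier of 24.3 kcal/mol in electronic energy above the reactant at its lowest located minimum at M06-2X/def2-TZVP//B3LYP-D3(BJ)/def2-SVP in the gas phase.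

B: And the last single point?

A: There the step has a barrier of 26.9 kcal/mol in electronic energy above the reactant at its lowest located minimum at PBE0-D3(BJ)/def2-TZVP//B3LYP-D3(BJ)/def2-SVP in the gas phase.

B: Now the two sides of the reaction, in the same order of levels. What separates the reactant from the ketene and carbon monoxide?

A: We begin with a reaction energy in electronic energy between the separate, relaxed molecules of the two sides at B3LYP-D3(BJ)/def2-SVP in the gas phase that comes to 14.4 kcal/mol. Beside it stands a reaction energy in electronic energy between the separate, relaxed molecules of the two sides at B3LYP/def2-SVP//B3LYP-D3(BJ)/def2-SVP in the gas phase that comes to 11.8 kcal/mol. Next comes a reaction energy in electronic energy between the separate, relaxed molecules of the two sides at B3LYP-D3(BJ)/6-31G(d)//B3LYP-D3(BJ)/def2-SVP in the gas phase that comes to 14.5 kcal/mol. The calculation then has a reaction energy in electronic energy between the separate, relaxed molecules of the two sides at M06-2X/6-31G(d)//B3LYP-D3(BJ)/def2-SVP in the gas phase that comes to 13.4 kcal/mol. After that there is a reaction energy in electronic energy between the separate, relaxed molecules of the two sides at M06-2X/def2-TZVP//B3LYP-D3(BJ)/def2-SVP in the gas phase that comes to 7.7 kcal/mol. The set closes with a reaction energy in electronic energy between the separate, relaxed molecules of the two sides at PBE0-D3(BJ)/def2-TZVP//B3LYP-D3(BJ)/def2-SVP in the gas phase that comes to 17.0 kcal/mol.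

B: How far does each level stand from the geometry's own level for the barrier? Keep the same order.

A: Starting the comparison, in electronic energy in the gas phase, the change from B3LYP-D3(BJ)/def2-SVP to B3LYP/def2-SVP//B3LYP-D3(BJ)/def2-SVP moves the barrier, counted from the reactant at its lowest located minimum, by 0.1 kcal/mol, which counts as about the same. Next, in electronic energy in the gas phase, the change from B3LYP-D3(BJ)/def2-SVP to B3LYP-D3(BJ)/6-31G(d)//B3LYP-D3(BJ)/def2-SVP moves the barrier, counted from the reactant at its lowest located minimum, by 1.0 kcal/mol, which counts as about the same.

B: And the remaining three?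

A: In electronic energy in the gas phase, the change from B3LYP-D3(BJ)/def2-SVP to M06-2X/6-31G(d)//B3LYP-D3(BJ)/def2-SVP raises the barrier, counted from the reactant at its lowest located minimum, by 2.7 kcal/mol. Then, in electronic energy in the gas phase, the change from B3LYP-D3(BJ)/def2-SVP to M06-2X/def2-TZVP//B3LYP-D3(BJ)/def2-SVP moves the barrier, counted from the reactant at its lowest located minimum, by 0.7 kcal/mol, which counts as about the same. Finally, in electronic energy in the gas phase, the change from B3LYP-D3(BJ)/def2-SVP to PBE0-D3(BJ)/def2-TZVP//B3LYP-D3(BJ)/def2-SVP raises the barrier, counted from the reactant at its lowest located minimum, by 3.2 kcal/mol.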